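The first molecule, `Cl[C:7]1=[CH:9]CC[CH:6]=[CH:3]1`, is a six-membered ring with two double bonds next to each other. Its chlorine sits on C7, an inner carbon of that four-carbon unit. C9 and C6 are the outer carbons, and each is joined to a methylene group of the ring. The second molecule, `O=[N+]([O-])[CH:1]=[CH2:5]`, is an alkene that carries a nitro group on C1, while C5 is a plain methylene end.

Which bonds must change? C9-C5 forms and C6-C1 forms, so a bicyclic product results, `O=[N+]([O-])[C@@H:1]1[C@@H:6]2CC[C@@H:9]([C:7](Cl)=[CH:3]2)[CH2:5]1`. C9-C7 drops to a single bond, C3-C6 drops to a single bond, C5-C1 drops to a single bond, and C7-C3 rises to a double bond. At the transition state the reacting atoms make a ring of six, and the path treated is the exo one.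

How high would one place the climb from the drawings alone? The forecaster reasoned that the ring fixes the two double bonds in the arrangement needed for reaction, so that no conformational price should be paid. It reasoned that the nitro group pulls density out of the alkene and should make it a good acceptor toward the other molecule. The chlorine was thought to disturb reactivity only mildly. For the reaction energy the forecaster argued that turning two pi bonds into two sigma bonds should release much energy, and it expected the new bicyclic frame and the lost conjugation of the nitro group to take some of that back.

A convention comes before any number: what follows is electronic energy at ωB97M-V/def2-TZVP on geometries from B3LYP-D3(BJ)/def2-SVP in the gas phase wherever nothing else is named, with each barrier counted from the separated molecules. On that footing the saddle point stands for a 15.3 kcal/mol barrier in electronic energy above the separated molecules at ωB97M-V/def2-TZVP//B3LYP-D3(BJ)/def2-SVP in the gas phase. The blind forecast of 17.0 kcal/mol for the barrier in electronic energy above the separated molecules at ωB97M-V/def2-TZVP//B3LYP-D3(BJ)/def2-SVP in the gas phase was 1.7 kcal/mol too high, which counts as a hit. Across the whole step the calculation finds a reaction energy in electronic energy between the separate, relaxed molecules of the two sides at ωB97M-V/def2-TZVP//B3LYP-D3(BJ)/def2-SVP in the gas phase that comes to -43.9 kcal/mol. On this second quantity, the blind forecast of -32.0 kcal/mol for the reaction energy in electronic energy between the separate, relaxed molecules of the two sides at ωB97M-V/def2-TZVP//B3LYP-D3(BJ)/def2-SVP in the gas phase was 11.9 kcal/mol too high.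

What does the kind of energy do to the barrier? Zero-point energy is the vibrational energy that a molecule keeps even in its lowest state. With it included, the same saddle point means a 17.3 kcal/mol barrier in electronic energy with zero-point energy above the separated molecules at ωB97M-V/def2-TZVP//B3LYP-D3(BJ)/def2-SVP in the gas phase. As an enthalpy it is a 16.5 kcal/mol barrier in enthalpy above the separated molecules at ωB97M-V/def2-TZVP//B3LYP-D3(BJ)/def2-SVP in the gas phase. The free energy comes out as a 30.7 kcal/mol barrier in free energy (harmonic, 1 atm) above the separated molecules at ωB97M-V/def2-TZVP//B3LYP-D3(BJ)/def2-SVP in the gas phase, and with the other treatment of the low modes as a 31.1 kcal/mol barrier in free energy (low modes after Grimme, 1 atm) above the separated molecules at ωB97M-V/def2-TZVP//B3LYP-D3(BJ)/def2-SVP in the gas phase. Changing the standard state leaves a 28.8 kcal/mol barrier in free energy (harmonic, 1 M) above the separated molecules at ωB97M-V/def2-TZVP//B3LYP-D3(BJ)/def2-SVP in the gas phase.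

What do other levels give on the same geometries? Side by side, with the saddle point and the minima on both sides kept as optimised at B3LYP-D3(BJ)/def2-SVP, the barrier in electronic energy above the separated molecules in the gas phase comes to 6.7 kcal/mol at B3LYP-D3(BJ)/def2-SVP, 13.8 kcal/mol at M06-2X/def2-TZVP, 8.8 kcal/mol at PBE0-D3(BJ)/def2-TZVP, 16.1 kcal/mol at ωB97X-D/def2-TZVP and 15.3 kcal/mol at ωB97M-V/def2-TZVP. Against the geometry's own level, going from B3LYP-D3(BJ)/def2-SVP to PBE0-D3(BJ)/def2-TZVP//B3LYP-D3(BJ)/def2-SVP, in electronic energy in the gas phase, raises the barrier, counted from the separated molecules, by 2.1 kcal/mol. Likewise, going from B3LYP-D3(BJ)/def2-SVP to M06-2X/def2-TZVP//B3LYP-D3(BJ)/def2-SVP, in electronic energy in the gas phase, raises the barrier, counted from the separated molecules, by 7.1 kcal/mol. Finally, going from B3LYP-D3(BJ)/def2-SVP to ωB97X-D/def2-TZVP//B3LYP-D3(BJ)/def2-SVP, in electronic energy in the gas phase, raises the barrier, counted from the separated molecules, by 9.4 kcal/mol.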